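How far along its path does the saddle point of the step `C[C:5](=O)[O:9]/[C:3](C)=[CH:1]\[C:8](c1ccc(F)cc1)=[O:6]>>C[C:5](=O)[O:6]/[C:8](c1ccc(F)cc1)=[CH:1]\[C:3](C)=[O:9]` lie, and where does that place this step among the steps of its class?

Read from the structures as drawn, C5 is the carbonyl carbon of an acetyl group: it bears a methyl group and a doubly bonded oxygen that carries no label, and in the reactant `C[C:5](=O)[O:9]/[C:3](C)=[CH:1]\[C:8](=[O:6])c1ccc(F)cc1` its remaining bond goes to O9. O9 sits on C3, which bears a methyl group and stands in a double bond to C1. C1 carries one hydrogen and links C3 to C8. C8 bears a para-fluorophenyl group and is a carbonyl carbon, with O6 as its oxygen. The fluorine sits on the phenyl ring para to the bond to C8. The two oxygens O6 and O9 thus stand on the two ends of the three-carbon chain C3, C1, C8, and the methyl group on C3 and the aryl group on C8 tell those ends apart.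

As drawn, from left to right, this step is a 1,5-shift of an acyl group between the two oxygens of an enol ester of a 1,3-dicarbonyl compound.

The acetyl group moves from O9 to O6. O6-C5 forms and O9-C5 breaks, and C5 keeps its methyl group and its unlabelled oxygen throughout. C5 is the atom at which both of these bonds change: O6 is its new partner and O9 its old one. In the reactant, O6 has one heavy-atom partner, C8; in the product it has two, C8 and C5. O9 goes the opposite way, from C3 and C5 to C3 alone. Along the chain, C8-C1 rises to a double bond and C1-C3 drops to a single bond, while C3-O9 rises to a double bond and O6-C8 drops to a single bond. The product `C[C:3](=[O:9])/[CH:1]=[C:8](\[O:6][C:5](C)=O)c1ccc(F)cc1` is again an enol ester and again a ketone, with the roles of the two ends exchanged: O6 is the ester oxygen on C8, beside the para-fluorophenyl group, and O9 is the carbonyl oxygen at C3, beside the methyl group. C1 keeps its hydrogen and remains the middle atom of the chain. What is asked of the path is how far O6-C5 and O9-C5 have come at its saddle point.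

How far a bond has come means the share that it has made of its change in Wiberg bond order between the path's two ends; energies are electronic, at B3LYP-D3(BJ)/def2-SVP, in the gas phase, counted from the minimum at the reactant end of the path. 12.0 kcal/mol up to the saddle point, +0.5 kcal/mol from end to end of the path. The saddle point has O6-C5 at 1.73 Å (bond order 0.48) and O9-C5 at 1.74 Å (bond order 0.47). The 73 steps of its class, computed alike, have a median of 50% for how far the two forming and breaking bonds have come at the saddle point, and eight of ten lie between 49% and 51%; here it is 51% on the mean: this step lies at the upper edge of that span, within a point of its end. Halved at the median of their reaction energies, +0.3 kcal/mol, these steps show a median of 50% at the saddle points of the half with the lower reaction energies and of 51% in the other half: within a point of each other: in this class the two halves do not part; this step is of the half with the higher reaction energies. Its class beside two others computed alike, in the order of their median reaction energies; each gives that median and the median of how far the bonds have come at the saddle points: 120 steps of the kind an epoxidation of an alkene by a peracid (the Prilezhaev reaction): -52.6 kcal/mol, 28%; 342 steps of the kind a [2+2] cycloaddition of a ketene with a carbonyl compound to a beta-lactone: -30.7 kcal/mol, 34%; this step's own class, 73 steps: +0.3 kcal/mol, 50%. Eight of ten or more of the steps of this step's class keep within one point of its median; allow for as much on a next step of the class.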